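`Brc1ccc([C:7](C(Cn2ccnc2)Cn2ccnc2)=[O:6])s1.[MnH:4]<-1<-2(<-[NH:1](CC[P:8]1(C(C)C)C(C)C)CC[P:2]2(C(C)C)C(C)C)(<-[C-]#[O+])<-[C-]#[O+]>>[Mn+:4]<-1<-2(<-[P:2](C(C)C)(C(C)C)CC[NH:1]1CC[P:8]2(C(C)C)C(C)C)(<-[C-]#[O+])<-[C-]#[O+].Brc1ccc([C@H:7](C(Cn2ccnc2)Cn2ccnc2)[O-:6])s1`

By the drawing, C7-H4 forms while Mn4-H4 breaks. As drawn, the step is a hydride transfer from manganese to a carbonyl carbon, which gives an ion pair. An arrow in the drawing is a bond whose two electrons come from the ligand. The source of both energies and geometries is OrbMol v2, which is a neural network potential. The ligands on Mn4 at the start include two carbon monoxide ligands and an amine pincer with two diisopropylphosphino arms. H4 sits on Mn4, and H1 sits on N1. C7 carries O6, an aromatic sulfur ring bearing bromine, and a branched alkyl group that ends in two aromatic rings with two nitrogens each. The two molecules form a single complex at the start. The complex was taken as a singlet at all three points.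

The forecaster saw the structures, the type of step, the method and a remark on the start, and no number. The forecaster reasoned that the phosphine arms and the amine made the metal rich in electrons while only two carbon monoxide ligands drew density back, which left H4 quite hydridic. It judged C7 a reasonable acceptor, with the bromine-bearing ring withdrawing somewhat, its conjugation with the carbonyl lost on reaction, and the branched alkyl group adding some crowding. It expected H1 to bond to O6 as charge built there, lowering the barrier considerably by stabilising the emerging alkoxide. It weighed the cost of separating charge in the gas phase against the electrostatic attraction and hydrogen bond that held the pair in contact. It counted the open site on the metal as a penalty, which O6 or a nearby ring nitrogen could partly offset. It therefore expected a mildly uphill step with a moderate barrier. It also reasoned that the saddle point lay somewhat late, though a hydride leaving a metal retained a fairly long carbon-hydrogen contact.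

The calculation located a saddle point for the transfer. C7-H4 measures 1.72 Å at the top, and at the top Mn4-H4 is 1.74 Å. The forecast of 1.55 Å for C7-H4 in the transition state lay 0.17 Å too short, and the guess of 1.73 Å for Mn4-H4 at the saddle proved 0.01 Å too short. O6-C7 is 1.24 Å at the top, and O6···H1 measures 1.98 Å at the top. N1-H1 is 1.02 Å at the top. Mn4-N1 reads 2.15 Å at the top, and at the top Mn4-P2 reads 2.29 Å. At the top Mn4-P8 stands at 2.38 Å. H1 stays on N1, and at the end it holds O6 in an ion pair, and its own move was not followed. At the end H4 still bridges to Mn4, although the drawing gives no bond. No bond lengths are given for the start and the end, as too few were checked.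

OrbMol v2 imitates ωB97M-V/def2-TZVPD; a small network taught at this level on like steps corrected the electronic energies. Electronic energies contain no zero-point energy, while a hydrogen moves in this step. Energies are gas-phase electronic energy, measured from the starting form. The path climbs over a 10.6 kcal/mol barrier. The barrier counts from one conformer and arrangement of the partners, and a lower one may exist. On the barrier the forecaster offered 13.0 kcal/mol, which is 2.4 kcal/mol too high. The step ends 1.7 kcal/mol above its start, which leaves 8.9 kcal/mol for the reverse step. For the end minus the start the guess was 5.0 kcal/mol, 3.3 kcal/mol too high. The earlier and later steps of the cycle were not computed.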